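Notes to self on this fragmentation, starting from what is drawn. The reactant is `C/[CH:7]=[C:1](\O)[CH:6](C)[CH:9]=[CH2:3]`. C1 carries the hydroxyl group and is doubly bonded to C7. C7 carries a methyl group and the hydrogen H7. On its other side C1 is singly bonded to C6, which bears a methyl group and the vinyl group made of C9 and the terminal methylene carbon C3. The products are `C[C:7]#[C:1]O` and `C/[CH:6]=[CH:9]\[CH3:3]`.

Bond bookkeeping from the drawings: C3-H7 forms, H7-C7 breaks, C6-C1 breaks. C1-C7 goes from a double bond to a triple bond as drawn. C9-C6 rises to a double bond, and C3-C9 drops to a single bond. The reacting atoms C1, C7, H7, C3, C9 and C6 close a ring of six atoms in the transition state.

What would one guess with no numbers? The forecaster reasoned that the electrons would shift in one closed loop with no intermediate, so it expected a path in one stage. The forecaster thought the alkyne fragment bearing oxygen would be an unattractive product, so the step should be uphill. It reasoned that the barrier should cover that cost and the cost of reorganising the bonds on top of it. The forecaster argued that making a triple bond should be dearer than making a double bond in an ordinary case of this type. Because it expected an uphill step, the forecaster concluded that the transition state would be late. On the sequence, the forecaster held that moving the hydrogen would be cheaper to start, so H7-C7 should change before C6-C1.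

Conventions before any numbers: unless something else is named, an energy here is an electronic energy at B3LYP-D3(BJ)/def2-SVP in the gas phase, and a barrier is counted from the minimum at the reactant end of the path. Also, charges are IAO charges and bond orders are Wiberg bond orders in the IAO basis.

Now along the path from the reactant end. The thing to look at near the start of the stretch is where H7 stands between C7 and C3, and how long the link from C1 to C6 is there. The calculation gives this much: at 2% of the stretch of the path in which the bonds change the electronic energy at B3LYP-D3(BJ)/def2-SVP in the gas phase is 27.0 kcal/mol above the minimum at the reactant end of the path, with C3-H7 at 1.89 Å (bond order 0.04), H7-C7 at 1.09 Å (0.88), C6-C1 at 1.61 Å (0.93).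

Next, the same three bonds at the top of the profile. Where does the top lie? According to the calculation, the transition state comes at 62% of the stretch of the path in which the bonds change. For the atoms there, the calculation finds that at 62% of the stretch of the path in which the bonds change the electronic energy at B3LYP-D3(BJ)/def2-SVP in the gas phase is 75.1 kcal/mol above the minimum at the reactant end of the path, with C3-H7 at 1.28 Å (bond order 0.58), H7-C7 at 1.51 Å (0.32), C6-C1 at 2.20 Å (0.34). For the two bonds to the hydrogen, H7-C7 and C3-H7 are about equally far along at the transition state.

How high is the climb? The calculation gives a barrier of 75.1 kcal/mol in electronic energy above the minimum at the reactant end of the path at B3LYP-D3(BJ)/def2-SVP in the gas phase. A single-point energy on the same geometry gives a barrier of 81.7 kcal/mol in electronic energy above the minimum at the reactant end of the path at ωB97M-V/def2-TZVP//B3LYP-D3(BJ)/def2-SVP in the gas phase. On the height: the blind forecast of 57.0 kcal/mol for the barrier in electronic energy above the minimum at the reactant end of the path at B3LYP-D3(BJ)/def2-SVP in the gas phase came out 18.1 kcal/mol too low.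

Where does each bond pass its midpoint? By the calculation, C6-C1 reaches half of its change at 55% of the stretch of the path in which the bonds change, and H7-C7 reaches half of its change at 58% of that stretch. For the new bond to hydrogen, C3-H7 reaches half of its change at 59% of that stretch. On the sequence: the blind forecast that H7-C7 would change before C6-C1 along the path stays open: the calculation does not settle it.

On the location of the top: the forecast that the transition state would be late holds: judged by how far the bond changes have come, the transition state is late.

On the shape of the path: the forecast that the path would run in one stage holds: along the path the bonds change in one stage.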